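`COc1cc(Br)[c:6]c(N(C[CH:1]=[CH2:5])C(=O)c2nn[nH]n2)c1O`

C1-C6 and C5-C1 are the bonds to watch in `COc1cc(Br)[c:6]c(N(C[CH:1]=[CH2:5])C(=O)c2nn[nH]n2)c1O>>COc1cc(Br)[c:6]2c(c1O)N(C(=O)c1nn[nH]n1)C[C@@H:1]2[CH2:5]`. What happens here is a closure of a five-membered ring by an aryl radical at an allyl group. C1-C6 forms between C6, the ring carbon bearing the unpaired electron in the reactant, and C1, the inner carbon of the allyl double bond. C5-C1 becomes a single bond, and in the product C5 is a methylene end bearing the unpaired electron. As drawn, no bond breaks. C6 is bonded to the carbon bearing bromine and to the carbon bearing nitrogen. That nitrogen also carries the allyl group, through the methylene attached to C1, and a carbonyl group bonded to a tetrazole ring. The remaining ring positions hold a hydroxyl group, a methoxy group and one hydrogen.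

How close are C1 and C6 in the transition state, and how far has C5-C1 stretched there? What is the barrier, and where does the step finish? Both energies and geometries stem from OrbMol v2, a neural network potential. One convention covers the energies below: the measure is gas-phase free energy (298 K, 1 atm, Grimme's treatment of low modes), from the reactant-side minimum.

The computed geometry has a C1-C6 separation of 2.37 Å in the transition structure and a C5-C1 distance of 1.34 Å at the saddle. For the reactant side, the calculation yields C5-C1 of length 1.32 Å at the reactant end. For the product side, the computed structure has C1-C6 at 1.52 Å at the product end of the path and a C5-C1 distance of 1.49 Å at the end of the path. The height of the barrier comes next: the calculation shows a barrier that comes to 3.8 kcal/mol. The step as drawn closes with a reaction energy of -34.9 kcal/mol between the minima at either end. The path started from a single initial conformer. The potential imitates ωB97M-V in def2-TZVPD.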